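Here is the step on the board, and you start with the groups that sit at its reacting atoms: `CC(C)[C:7]([C:3](C)=[O:9])=[C:6]=[O:2].[CH2:4]=[O:8]>>CC(C)[C:7]1=[C:3](C)[O:9][CH2:4][O:8][C:6]1=[O:2]`. As drawn, from left to right, this step is a [4+2] cycloaddition of an alpha-oxoketene with a carbonyl compound to a 1,3-dioxin-4-one. What do you find in `C[C:3](=[O:9])[C:7](=[C:6]=[O:2])C(C)C`? C7 carries an isopropyl group, a double bond to the ketene carbon C6, which bears O2, and a single bond to the acetyl carbon C3, which bears a methyl group and a double bond to O9. And in `[CH2:4]=[O:8]`? This is formaldehyde: C4 carries two hydrogens and a double bond to O8. Which bonds must change? Two bonds form: O9-C4 joins the acetyl oxygen to the formaldehyde carbon, and C6-O8 joins the ketene carbon to the formaldehyde oxygen. C4-O8, O9-C3 and C7-C6 each drop to a single bond, and C3-C7 rises to a double bond. What is new in `C[C:3]1=[C:7](C(C)C)[C:6](=[O:2])[O:8][CH2:4][O:9]1`? A six-membered ring closes, with the methylene carbon C4 between O9 and O8; C6 now bears O2 and O8, and C3 bears the methyl group and O9. Barriers from the separated molecules, in electronic energy, in the gas phase, on geometries optimised at B3LYP-D3(BJ)/def2-SVP. Between B3LYP-D3(BJ)/def2-SVP and ωB97M-V/def2-TZVP this step's barrier moves by +4.4 kcal/mol: from 3.2 kcal/mol to 7.6 kcal/mol. For that change the class's median is +4.6 kcal/mol over 86 steps computed alike; eight of ten lie between +3.6 kcal/mol and +5.6 kcal/mol; this step lies inside that span. What carries over to a next step computed alike is the barrier at B3LYP-D3(BJ)/def2-SVP plus the class's median, with an allowance of 1.0 kcal/mol, as an estimate of the barrier at ωB97M-V/def2-TZVP: the sum lay that near in eight of ten or more of the steps counted. Left as it stands, this step's 3.2 kcal/mol at B3LYP-D3(BJ)/def2-SVP lies 4.4 kcal/mol from its barrier at ωB97M-V/def2-TZVP; the class's median added gives a sum of 7.8 kcal/mol, 0.2 kcal/mol away: within the allowance. This step belongs to the 86 steps counted.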